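`N[CH:5](O)[NH:3][CH:4](O)O`

Four bonds have to be looked at here, H4-H5, C4-H4, C5-H5 and C5-N3, and the drawn reaction carries the labels of their carbon and nitrogen atoms: `N[CH:5](O)[NH:3][CH:4](O)O>>N/[C:5](O)=[NH+:3]\[C-:4](O)O.[H][H]`. The bonds that change in this step: a hydrogen-hydrogen bond forms, two carbon-hydrogen bonds break and a carbon-nitrogen single bond becomes a double bond; the members of its class, steps that start from one molecule, drawn from two public data sets and recomputed here, share this pattern. The sorting looks at the changing bonds and at which of them share an atom, at nothing beyond in the molecule; the members hold up to 7 non-hydrogen atoms.

The starting material `N[CH:5](O)[NH:3][CH:4](O)O` is one open chain, with two carbons, C5 and C4, bridged by the nitrogen N3. C5 is bonded to two nitrogens, N3 and that of an amino group, to the oxygen of a hydroxyl group and to the hydrogen H5. C4 is bonded to N3, to the oxygens of two hydroxyl groups and to the hydrogen H4. N3 bears one hydrogen, and the drawing of this molecule has no formal charge on any atom. Both hydrogens that react are bound to carbon, one on each side of N3. C4-H4 breaks and C5-H5 breaks, and the new bond H4-H5 forms between them, giving the hydrogen molecule `[H][H]`. C5-N3 rises to a double bond. In the other product, `N/[C:5](O)=[NH+:3]\[C-:4](O)O`, N3 now bears a formal positive charge and C4 a formal negative charge, on neighbouring atoms, and C4 has three bonds to other atoms where it had four.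

The two barriers are taken from the minimum at the reactant end of the path; one level serves throughout, B3LYP-D3(BJ)/def2-SVP in the gas phase, for geometries and harmonic frequencies too; in this class one molecule passes through the saddle point. A barrier with zero-point energy is the electronic barrier plus the change in the energy that vibrations retain at absolute zero. This step has an electronic barrier of 71.8 kcal/mol; with zero-point energy it stands at 65.5 kcal/mol: a correction of -6.3 kcal/mol. Over 40 counted steps of the class: a median correction of -6.0 kcal/mol, -6.4 kcal/mol to -5.3 kcal/mol for four in five; this step's correction lies inside that range. The rule to carry over: electronic barrier less 6.0 kcal/mol gives the barrier with zero-point energy, within 0.7 kcal/mol for at least four in five counted steps. Applied here the rule yields 65.8 kcal/mol, the calculation 65.5 kcal/mol; that leaves 0.3 kcal/mol, which is inside the margin. With the geometries unchanged, a better level, ωB97M-V/def2-TZVP, gives this step an electronic barrier of 83.4 kcal/mol.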